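In `CO[B:8](OC)[CH2:2][C:5](C1CCC1)=[O:9]>>CO[B:8](OC)[O:9][C:5](C1CCC1)=[CH2:2]`, B8-O9 has to be made and B8-C2 has to be broken. As drawn, from left to right, this step is a 1,3-shift of boron from carbon to oxygen in an alpha-boryl ketone.

The starting material, `CO[B:8]([CH2:2][C:5](=[O:9])C1CCC1)OC`, is a ketone with a dimethoxyboryl group on the carbon next to the carbonyl. B8 is three-coordinate: it carries two methoxy groups through their oxygens, and its third bond goes to C2. C2 is a methylene carbon with two hydrogens, and it links B8 to the carbonyl carbon C5. C5 is double-bonded to O9 and carries one further substituent, a cyclobutyl group. That group is a saturated ring of four carbons, attached through one ring carbon. O9 is the carbonyl oxygen, and C5 is its one neighbour in the drawing. No atom on either side bears a formal charge, and the two sides are isomers.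

Boron changes its partner along the chain C2, C5, O9. O9 stands two bonds from C2, with C5 between them. Two further bonds change their order in the same step: C2-C5 rises to a double bond, and C5-O9 drops to a single bond. No bond to hydrogen changes, and both hydrogens stay on C2. The methoxy groups stay on B8, the cyclobutyl group stays on C5, and the bonds of that ring stay as drawn.

The product, `[CH2:2]=[C:5]([O:9][B:8](OC)OC)C1CCC1`, is new in two places: B8 now bears three oxygens, one of them O9, and C5 now bears a terminal methylene, C2, through a double bond.

Counted from the reactant at its lowest located minimum; in this class one molecule passes through the saddle point; all at B3LYP-D3(BJ)/def2-SVP in the gas phase, the geometries and harmonic frequencies too. Vibrations keep half a quantum each even at absolute zero: the zero-point energy; its change on the way to the saddle point goes into the barrier. A correction of -1.8 kcal/mol leads from 29.1 kcal/mol in electronic energy to 27.3 kcal/mol with zero-point energy. Over 59 counted reactions of the class: a median of -0.8 kcal/mol, -2.0 kcal/mol to -0.1 kcal/mol for four in five. What to try on a further reaction of the class: take off 0.8 kcal/mol, allow a margin of 1.2 kcal/mol; at least four cases in five stayed inside that. 29.1 kcal/mol less 0.8 kcal/mol leaves 28.3 kcal/mol; computed: 27.3 kcal/mol; the gap, 1.0 kcal/mol, lies inside the margin.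

How often such an estimate holds was counted on some computed cases of the class; for further cases it may hold less often.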